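`O=[C:5]([N:1]=[N+:9]=[N-:3])[c:2]1ccc(Cl)cc1`

As drawn, the carbonyl carbon C5 carries its oxygen, the azide chain through N1 and the para-chlorophenyl ring through the ipso carbon C2. Along that chain N1 bears N9, and N9 bears the terminal N3. The step is `O=[C:5]([N:1]=[N+:9]=[N-:3])[c:2]1ccc(Cl)cc1>>[N:3]#[N:9].O=[C:5]=[N:1][c:2]1ccc(Cl)cc1`. As drawn, from left to right, this step is a Curtius rearrangement. In the drawing C2-C5 breaks, C2-N1 forms and N1-N9 breaks, so the ring moves from C5 to N1 while N9 and N3 leave as dinitrogen.

The forecaster pictured these changes in one concerted step. The forecaster reasoned that the migrating ipso carbon should bridge C5 and N1 through its pi system. It judged that the para chlorine would weaken that bridging slightly. The azide unit would have to bend and stretch before dinitrogen could leave. For the energy of the whole step, the forecaster reasoned that the triple bond of dinitrogen and the cumulated carbon-nitrogen double bond of the isocyanate should outweigh the loss of a weak nitrogen-nitrogen bond. It assumed that the new carbon-nitrogen bond would be comparable in strength to the lost carbon-carbon bond. It concluded that the step should be clearly exothermic.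

Energies are given in electronic energy at ωB97M-V/def2-TZVP//B3LYP-D3(BJ)/def2-SVP in the gas phase, unless something else is named, and a barrier is counted from the reactant at its lowest located minimum. The calculation finds a barrier in electronic energy above the reactant at its lowest located minimum at ωB97M-V/def2-TZVP//B3LYP-D3(BJ)/def2-SVP in the gas phase that comes to 32.0 kcal/mol. As to the height of the saddle point, the blind forecast of 28.0 kcal/mol for the barrier in electronic energy above the reactant at its lowest located minimum at ωB97M-V/def2-TZVP//B3LYP-D3(BJ)/def2-SVP in the gas phase was 4.0 kcal/mol too low.

The step starts from one molecule, so the second possible starting point is the minimum at the reactant end of the path. Counted from there, the step has a barrier in electronic energy above the minimum at the reactant end of the path at ωB97M-V/def2-TZVP//B3LYP-D3(BJ)/def2-SVP in the gas phase that comes to 32.0 kcal/mol.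

Turning to the method, the barrier in electronic energy above the reactant at its lowest located minimum in the gas phase, always with the saddle point and the minima on both sides as optimised at B3LYP-D3(BJ)/def2-SVP, comes to 41.1 kcal/mol at B3LYP-D3(BJ)/def2-SVP, 46.0 kcal/mol at PBE0-D3(BJ)/def2-SVP, 39.4 kcal/mol at PBE0-D3(BJ)/def2-TZVP and 32.0 kcal/mol at ωB97M-V/def2-TZVP. Against the level of the geometry, going from B3LYP-D3(BJ)/def2-SVP to PBE0-D3(BJ)/def2-SVP//B3LYP-D3(BJ)/def2-SVP, in electronic energy in the gas phase, raises the barrier, counted from the reactant at its lowest located minimum, by 4.9 kcal/mol. On the same reference, going from B3LYP-D3(BJ)/def2-SVP to PBE0-D3(BJ)/def2-TZVP//B3LYP-D3(BJ)/def2-SVP, in electronic energy in the gas phase, lowers the barrier, counted from the reactant at its lowest located minimum, by 1.8 kcal/mol.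

The path ends with a reaction energy of -45.9 kcal/mol in electronic energy between the minima at the two ends of the path at B3LYP-D3(BJ)/def2-SVP in the gas phase. The same two minima carry a reaction energy of -53.8 kcal/mol in electronic energy between the minima at the two ends of the path at ωB97M-V/def2-TZVP//B3LYP-D3(BJ)/def2-SVP in the gas phase. The separate molecules show a reaction energy of -52.5 kcal/mol in electronic energy between the separate, relaxed molecules of the two sides at ωB97M-V/def2-TZVP//B3LYP-D3(BJ)/def2-SVP in the gas phase. On that final quantity, the blind forecast of -14.0 kcal/mol for the reaction energy in electronic energy between the separate, relaxed molecules of the two sides at ωB97M-V/def2-TZVP//B3LYP-D3(BJ)/def2-SVP in the gas phase was 38.5 kcal/mol too high.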